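Bonds to be made and broken are read from the drawn reaction `C/[N+:1]([CH2-:4])=[CH:9]\C#N.C[C:8]#[C:2]C#N>>C[N:1]1[CH2:4][C:2](C#N)=[C:8](C)[C@@H:9]1C#N`. The step drawn here, read from left to right, is a 1,3-dipolar cycloaddition of an azomethine ylide to an alkyne. The left side holds two molecules. One is the ylide, a chain of C4, N1 and C9 with a formal positive charge on the central nitrogen N1 and a formal negative charge on C4, the methylene end. The other is the alkyne, whose triple bond C8-C2 joins a carbon carrying a methyl group, C8, to a carbon carrying a cyano group, C2. The right side holds one molecule, a five-membered ring without formal charges. Two bonds form. The new bond C4-C2 joins the methylene end of the ylide to the cyano-bearing carbon of the alkyne. The new bond C9-C8 joins the other end of the ylide, which carries a cyano group and a hydrogen, to the methyl-bearing carbon. No pair of bonded atoms comes apart: C8-C2 stands as a double bond in the ring, and the carbon-nitrogen double bond of the ylide stands as a single bond there. C9 carries four different groups in the product and is a stereocentre, drawn as one of its two mirror forms. Everything here is at B3LYP-D3(BJ)/def2-SVP in the gas phase, the geometries and harmonic frequencies too; in this class two molecules become one; the two reaction energies told here are taken between the separate, relaxed molecules of the two sides, as the product side's energy less the reactant side's. This step's reaction energy is -70.1 kcal/mol in electronic energy and -65.9 kcal/mol with zero-point energy: a correction of +4.2 kcal/mol. Every vibration keeps some energy even at absolute zero, its zero-point energy; one molecule made from two has more vibrations than the two had together. Across all classes, over 22,029 computed steps in which two molecules become one (none larger than 28 non-hydrogen atoms), the correction has a median of +4.5 kcal/mol, and four in five lie between +3.4 kcal/mol and +5.6 kcal/mol; without a class to go by, the estimate is the electronic reaction energy plus 4.5 kcal/mol, give or take 1.1 kcal/mol. That count is mostly of cycloadditions, though, and a whole class of any kind can lie outside its margin. +4.8 kcal/mol is the median correction of 482 counted steps of this one class; four in five of them lie from +4.2 kcal/mol to +5.8 kcal/mol; the step told here stands at the lower end of that range. The reaction energy with zero-point energy of a further step of this class is estimated by its electronic reaction energy plus 4.8 kcal/mol, the margin being 1.0 kcal/mol, that range's farthest reach from its median; both margins are on the correction between the two kinds of energy, neither on the level's own error. For this step the coarser estimate is -65.6 kcal/mol, the computed value -65.9 kcal/mol: 0.3 kcal/mol away, inside the coarser rule's margin of 1.1 kcal/mol. The class's rule yields -70.1 kcal/mol plus 4.8 kcal/mol, that is -65.3 kcal/mol, and leaves 0.6 kcal/mol to the computed -65.9 kcal/mol: inside the class's margin of 1.0 kcal/mol; of the two the rule by the count of molecules lands nearer.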